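The forecaster could see the structures of the two molecules, the bonds that change, the level, the medium and the question asked; it could see no number of the calculation. The reaction as drawn is `CC[C:3]#[N+:2][CH2-:1].C[C:6]#[C:5]C(F)(F)F>>CC[C:3]1=[N:2][CH2:1][C:6](C)=[C:5]1C(F)(F)F`. The step drawn here, read from left to right, is a 1,3-dipolar cycloaddition of a nitrile ylide to an alkyne. Partner A is `[CH2-:1][N+:2]#[C:3]CC`, which bears C1, N2 and C3, and partner B is `C[C:6]#[C:5]C(F)(F)F`, which bears C5 and C6.

In partner A, C1 is a methylene end with a formal negative charge, N2 carries a formal positive charge, and C3 bears an ethyl group and a triple bond to N2. In partner B, C5 and C6 are joined by a triple bond; C5 bears the trifluoromethyl group and C6 a methyl group. Two bonds form, C1-C6 and C3-C5. The product holds a five-membered ring. In that drawn product, N2 is doubly bonded to C3 and singly bonded to C1, and C5 and C6 share a double bond.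

The forecaster pictured the methylene end C1 as nucleophilic and the nitrilium carbon C3 as electrophilic, probably mistakenly, since in a simple nitrile ylide the nitrilium carbon is usually the more nucleophilic end. It reasoned that C6, the alkyne carbon remote from the trifluoromethyl group, should be the site of nucleophilic attack. On the forecaster's picture, C1 should therefore reach for C6, and that bond should be the shorter one at the transition state. The forecaster expected C3-C5, next to the trifluoromethyl group, to stay the longer of the two. The forecaster judged the transition state to be early because both forming bonds should still be long. For the height of the barrier, the forecaster reasoned that the dipole was highly reactive and that the alkyne was activated. It reasoned that this pairing should keep the electronic barrier down. The forecaster assumed that the free energy would carry an added entropic penalty for bringing two molecules into one tight arrangement.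

Now the calculation. The path has a single stage. The transition state has a single imaginary frequency of 227i cm-1. The optimised structure has C3-C5 at 2.43 Å at the transition state. The forecast of 2.60 Å for C3-C5 is 0.17 Å longer than the calculated value. On the methylene side, the calculation places C1-C6 at 2.65 Å. The forecast of 2.25 Å for C1-C6 is 0.40 Å shorter than the calculated value. C3-C5 at the transition state, 2.43 Å, is shorter than C1-C6, 2.65 Å. The forecast that C1-C6 would be the shorter bond does not hold. The finished ring has C3-C5 at 1.49 Å at the product end of the path and C1-C6 at 1.51 Å.

The motion across the saddle point divides between the two forming bonds. Of the stretching of the two forming bonds in the imaginary mode, C3-C5 makes up 29%. Of the stretching of the two forming bonds in the imaginary mode, C1-C6 makes up 71%.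

Distances give one measure of progress, and electron sharing gives another. For this second measure, charges are IAO charges and bond orders are Wiberg bond orders in the IAO basis, at B3LYP-D3(BJ)/def2-SVP. In these terms, the bond order of C3-C5 at the transition state, 0.17, and that of C1-C6, 0.17, are about the same. The bonds already present in the partners stand at a C5-C6 bond order of 2.57 at the transition state and a C1-N2 bond order of 1.47. On average the two forming bonds stand at 16% of their change in bond order, and at the transition state, C1-C6 and C3-C5 are about equally far along. How far along the path does this structure stand? The blind forecast that the transition state would be early holds: this is an early transition state.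

Between the partners, partner A has given up 0.16 e of charge at the transition state, and partner B has taken up 0.16 e of charge at the transition state. For the frontier orbitals of the separate molecules, the gap from the HOMO of partner B to the LUMO of partner A at B3LYP-D3(BJ)/def2-SVP, 8.1 eV, is larger than the gap from the HOMO of partner A to the LUMO of partner B at B3LYP-D3(BJ)/def2-SVP, 5.4 eV.

The energies remain. For these, unless the sentence names something else, read every energy as free energy (harmonic, 1 atm) at ωB97M-V/def2-TZVP on geometries from B3LYP-D3(BJ)/def2-SVP in the gas phase and every barrier as measured from the separated molecules. Ring formation from the two partners comes with a -82.1 kcal/mol reaction energy at ωB97M-V/def2-TZVP//B3LYP-D3(BJ)/def2-SVP in the gas phase, in free energy (harmonic, 1 atm), between the separate, relaxed molecules of the two sides. The climb to the transition state comes out as a 15.6 kcal/mol barrier at ωB97M-V/def2-TZVP//B3LYP-D3(BJ)/def2-SVP in the gas phase, in free energy (harmonic, 1 atm), above the separated molecules. The blind forecast of 19.0 kcal/mol for the barrier in free energy (harmonic, 1 atm) above the separated molecules at ωB97M-V/def2-TZVP//B3LYP-D3(BJ)/def2-SVP in the gas phase lies 3.4 kcal/mol over the calculated value.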